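Begin with the drawing, since every later question depends on it: `C[Si:9](C)(C)[O:7]/[CH:2]=[CH:1]\[C:6](c1ccoc1)=[O:5]>>C[Si:9](C)(C)[O:5]/[C:6](c1ccoc1)=[CH:1]\[CH:2]=[O:7]`. On the left, a silicon atom, Si9, carries three methyl groups and is bonded to O7. O7 stands on C2, and C2 is double-bonded to C1. C1 is attached to C6, which holds the carbonyl oxygen O5 and a furan ring. On the right, Si9 is bonded to O5. The two sides show which bonds must change: O5-Si9 forms and O7-Si9 breaks. C1-C2 drops to a single bond and C6-C1 rises to a double bond, C2-O7 rises to a double bond and O5-C6 drops to a single bond.

As drawn, from left to right, this step is a 1,5-shift of a silyl group between the two oxygens of a silyl enol ether of a 1,3-dicarbonyl compound.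

What has to be known? How high is the barrier, does its value depend on the kind of energy quoted, and where does the count begin? A convention comes before any number: what follows is electronic energy at ωB97M-V/def2-TZVP on geometries from B3LYP-D3(BJ)/def2-SVP in the gas phase wherever nothing else is named, with each barrier counted from the reactant at its lowest located minimum. For the bare saddle point, the calculation finds a barrier in electronic energy above the reactant at its lowest located minimum at ωB97M-V/def2-TZVP//B3LYP-D3(BJ)/def2-SVP in the gas phase that comes to 10.3 kcal/mol.

What happens once vibrations enter the count? With zero-point energy included, the step has a barrier in electronic energy with zero-point energy above the reactant at its lowest located minimum at ωB97M-V/def2-TZVP//B3LYP-D3(BJ)/def2-SVP in the gas phase that comes to 10.4 kcal/mol. What about enthalpy? Here the step shows a barrier in enthalpy above the reactant at its lowest located minimum at ωB97M-V/def2-TZVP//B3LYP-D3(BJ)/def2-SVP in the gas phase that comes to 9.5 kcal/mol. And free energy? Next comes a barrier in free energy (harmonic, 1 atm) above the reactant at its lowest located minimum at ωB97M-V/def2-TZVP//B3LYP-D3(BJ)/def2-SVP in the gas phase that comes to 12.5 kcal/mol. Does the treatment of low modes matter? That treatment yields a barrier in free energy (low modes after Grimme, 1 atm) above the reactant at its lowest located minimum at ωB97M-V/def2-TZVP//B3LYP-D3(BJ)/def2-SVP in the gas phase that comes to 11.8 kcal/mol.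

For dissolved species, the standard state of a free energy is the fixed reference concentration at which each species is counted. On that footing the step has a barrier in free energy (harmonic, 1 M) above the reactant at its lowest located minimum at ωB97M-V/def2-TZVP//B3LYP-D3(BJ)/def2-SVP in the gas phase that comes to 12.5 kcal/mol. With the low modes treated after Grimme, it has a barrier in free energy (low modes after Grimme, 1 M) above the reactant at its lowest located minimum at ωB97M-V/def2-TZVP//B3LYP-D3(BJ)/def2-SVP in the gas phase that comes to 11.8 kcal/mol.

One question remains: from which point is the count taken? The minimum at the reactant end of the path is a starting point of its own, and from there the calculation reports a barrier in electronic energy above the minimum at the reactant end of the path at ωB97M-V/def2-TZVP//B3LYP-D3(BJ)/def2-SVP in the gas phase that comes to 10.3 kcal/mol.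

Where does the step lead? The path shows a reaction energy of -0.3 kcal/mol in electronic energy between the minima at the two ends of the path at B3LYP-D3(BJ)/def2-SVP in the gas phase. The step has a reaction energy of -0.2 kcal/mol in electronic energy between the minima at the two ends of the path at ωB97M-V/def2-TZVP//B3LYP-D3(BJ)/def2-SVP in the gas phase.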